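The ring to keep your eye on is the one the reacting atoms make in this reaction, `CCC/[C:9](C)=[S+:1]/[O-:8].c1ccc([C:4]#[CH:3])nc1>>CCC[C@@:9]1(C)[S:1][O:8][C:4](c2ccccn2)=[CH:3]1`: five atoms in all, with C9, S1 and O8 from one partner and C3 and C4 from the other.

As drawn, from left to right, this step is a 1,3-dipolar cycloaddition of a sulfine (a thiocarbonyl oxide) to an alkyne.

Take the two partners in turn. In the sulfine `CCC/[C:9](C)=[S+:1]/[O-:8]`, C9 carries a methyl group and a propyl group and is double-bonded to S1, which has the positive formal charge. O8 is bonded to S1 and has the negative formal charge. In the alkyne `[CH:3]#[C:4]c1ccccn1`, the triple bond C3-C4 stands at the end of the chain: C3 carries the hydrogen, and C4 is bonded to the pyridine ring, at the ring carbon next to the nitrogen.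

Now put the product `CCC[C@:9]1(C)[CH:3]=[C:4](c2ccccn2)[O:8][S:1]1` beside them and count what has to happen. Its new ring runs C9, S1, O8, C4, C3 and back to C9. C9-C3 forms and O8-C4 forms, and these are the two new bonds. C9-S1 drops to a single bond, and C3-C4 drops to a double bond. The pyridine ring stays on C4 and the hydrogen stays on C3. C9 now carries four different groups: methyl, propyl, S1 and C3.

That leaves three things open for anyone planning this step. How high is the barrier? Where along the path does the transition state lie? And do the two new bonds change together or one after the other?

Two distances are the ones to watch on the way, C9-C3 and O8-C4, each with its bond order beside it. For the bonds, bond orders are Wiberg bond orders in the IAO basis and charges are IAO charges. For the energies, unless something else is named, an energy here is an electronic energy at B3LYP-D3(BJ)/def2-SVP in the gas phase, and a barrier is counted from the complex of the two partners.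

Start with the gap between C9 and C3 and the gap between O8 and C4. At 1% of the stretch of the path in which the bonds change the electronic energy at B3LYP-D3(BJ)/def2-SVP in the gas phase is 14.6 kcal/mol above the complex of the two partners, with C9-C3 at 2.56 Å (bond order 0.07), O8-C4 at 2.68 Å (0.04).

Next, the top of the climb. For this step the calculation gives a barrier of 22.4 kcal/mol in electronic energy above the complex of the two partners at B3LYP-D3(BJ)/def2-SVP in the gas phase. Right beside it stands a barrier of 29.0 kcal/mol in electronic energy above the complex of the two partners at ωB97M-V/def2-TZVP//B3LYP-D3(BJ)/def2-SVP in the gas phase.

Where on the path does that top lie? The transition state comes at 31% of the stretch of the path in which the bonds change, and judged by how far the bond changes have come, the transition state is early.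

Read the same two gaps again at that saddle point. At 31% of the stretch of the path in which the bonds change the electronic energy at B3LYP-D3(BJ)/def2-SVP in the gas phase is 22.4 kcal/mol above the complex of the two partners, with C9-C3 at 2.09 Å (bond order 0.41), O8-C4 at 2.42 Å (0.20).

The point at 31% of that stretch is not the path's end: its energy stands 76.1 kcal/mol above the minimum at the product end of the path. The step as a whole carries a reaction energy of -53.7 kcal/mol in electronic energy between the minima at the two ends of the path at B3LYP-D3(BJ)/def2-SVP in the gas phase.

Which of the two new bonds has come further at the saddle point? At the transition state, C9-C3 is further along than O8-C4.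

And over the whole stretch, do the two change together or one after the other? Along the path C9-C3 changes before O8-C4.

Where on the path does each of them reach the middle of its change? C9-C3 is half changed at 36% of the stretch of the path in which the bonds change, and O8-C4 is half changed at 64% of that stretch. Oxidised sulfur needs a larger basis than def2-SVP. On the same geometries the more reliable ωB97M-V/def2-TZVP gives this step a reaction energy of -45.6 kcal/mol.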